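`C/[CH:9]=[N+:6](/C)[O-:5].C1COC([C:8]#[N:2])O1>>C[C@H:9]1[N:6](C)[O:5][C:8](C2OCCO2)=[N:2]1`

`C/[CH:9]=[N+:6](/C)[O-:5].CCC[C:8]#[N:2]>>CCC[C:8]1=[N:2][C@@H:9](C)[N:6](C)[O:5]1`

Taken from left to right as drawn, the one reaction is a 1,3-dipolar cycloaddition of a nitrone to a cyano group and so is the other.

One group is changed from one reaction to the other, the substituent on C8: the 1,3-dioxolan-2-yl member has a ring of two oxygens and three carbons there, bonded through the carbon that stands between the two oxygens, and the propyl member has an unbranched chain of three carbons. The left-hand side of each member is two separate molecules. One is the nitrone, with a double bond between C9 and N6, a positive charge on N6, a negative charge on O5, and a methyl group on each of C9 and N6. The other is the cyano compound, with a triple bond between C8 and N2. The right-hand side of each member is one molecule, built on a ring of five atoms: C9, N6, O5, C8 and N2 in turn. In both members, C9-N2 forms and O5-C8 forms. C9-N6 drops to a single bond, N2-C8 drops to a double bond, and the charges on N6 and O5 are gone. On the left, the changed group sits directly on C8, the cyano carbon. On the right, it sits on that same atom, now the ring carbon between O5 and N2.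

Reactants and products keep their gas-phase structures, and the solvent model is applied to these in a single-point calculation; which member has the lower, that is the more negative, reaction energy is said only for differences above 1.0 kcal/mol; the four reaction energies are electronic energies, computed at B3LYP-D3(BJ)/def2-SVP; a reaction energy is, for both members, the difference between the separate, relaxed molecules of the two sides, left-hand side subtracted from right-hand side.

Taken in the gas phase, the reaction energy is -29.6 kcal/mol in the 1,3-dioxolan-2-yl member's case and -26.0 kcal/mol in the propyl member's; the two differ by 3.6 kcal/mol, with the 1,3-dioxolan-2-yl member the lower.

The 1,3-dioxolan-2-yl member has a reaction energy of -26.1 kcal/mol in a conductor-like polarizable continuum model of toluene, the propyl member one of -22.2 kcal/mol; the 1,3-dioxolan-2-yl member's reaction energy is the lower of the two, by 3.9 kcal/mol.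

Subtracting the 1,3-dioxolan-2-yl member's reaction energy from the propyl member's gives the energy of a formal exchange: the propyl member's reaction forwards, the 1,3-dioxolan-2-yl member's backwards.

The step from the gas phase to the conductor-like model of toluene changes the reaction energy of the 1,3-dioxolan-2-yl member by +3.5 kcal/mol and that of the propyl member by +3.8 kcal/mol; the difference reads +3.6 kcal/mol in the gas phase and +3.9 kcal/mol in the conductor-like model of toluene and so changes by 0.3 kcal/mol.

In this class, where 48 pairs of 43 reactions are counted, this change of medium shifts a reaction energy by 2.7 kcal/mol and the difference within a pair by 0.4 kcal/mol, median sizes; in eight pairs out of ten the difference changes by at most 1.5 kcal/mol; of 27 pairs with a lower member in the gas phase, that member is still the lower in the conductor-like model of toluene in 25, the other one in none, and the call is too close in 2; that count includes this pair.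

For a pair of the class that was not counted, take the difference as it stands in the gas phase and use that value in the conductor-like model of toluene: eight pairs out of ten stay within 1.5 kcal/mol; in 25 of the 27 ranked pairs the lower member stays the same; the 0.4 kcal/mol of a difference compares with 2.7 kcal/mol for a reaction energy on its own: at least double; the 1.5 kcal/mol reflects how the differences scatter, not how accurate the continuum model is.

For this pair the rule is off by 0.3 kcal/mol, a miss within the 1.5 kcal/mol that covers eight pairs in ten; the ranking is the same both times: the 1,3-dioxolan-2-yl member lies lower in the gas phase and in the conductor-like model of toluene.

How often such an estimate holds was counted on some computed cases of the class; for further cases it may hold less often.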